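Exam question: for the reaction `Clc1ccccc1[C:4]1=[CH:8][CH2:6]S[CH2:7]1>>Clc1ccccc1-[c:4]1[cH:8][cH:6]s[cH:7]1.[H][H]`, how high is the barrier, and by how much does the number differ from one level of theory to the next?

Two carbon-hydrogen bonds have to break, H6-C6 and C7-H7, and one new bond has to form, H6-H7. As drawn, from left to right, this step is a loss of dihydrogen from a five-membered ring (a 1,4-elimination across the ring). The reactant `Clc1ccccc1[C:4]1=[CH:8][CH2:6]S[CH2:7]1` is a five-membered ring of C4, C8, C6, sulfur and C7, with a chlorophenyl group on C4 and a double bond between C4 and C8. H6 is bonded to C6 and H7 is bonded to C7. These two carbons are joined to the same sulfur atom, and on the other side of the ring C8 and C4 lie between them. Each of them keeps one hydrogen. In the drawing of the ring in `Clc1ccccc1-[c:4]1[cH:8][cH:6]s[cH:7]1`, C6-C8 rises to a double bond, C4-C7 rises to a double bond, and C8-C4 drops to a single bond. The two lost hydrogens leave as `[H][H]`.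

What does each level give for the barrier? What shift separates it from the level of the geometry? And what does each level give for the reaction energy?

The saddle point and the minima on both sides were optimised at B3LYP-D3(BJ)/def2-SVP, and every other level here is a single point on those structures. For the energies, unless something else is named, barriers are counted from the reactant at its lowest located minimum and given in electronic energy, in the gas phase, at B3LYP-D3(BJ)/def2-SVP. For the climb from the reactant to the saddle point, the calculation gives a barrier of 59.6 kcal/mol at B3LYP-D3(BJ)/def2-SVP in the gas phase, in electronic energy, above the reactant at its lowest located minimum. The step as a whole comes with a reaction energy of 15.3 kcal/mol at B3LYP-D3(BJ)/def2-SVP in the gas phase, in electronic energy, between the separate, relaxed molecules of the two sides.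

The next level keeps the functional of the geometry's level and changes the basis set. The single point there yields a barrier of 64.0 kcal/mol at B3LYP-D3(BJ)/6-31G(d)//B3LYP-D3(BJ)/def2-SVP in the gas phase, in electronic energy, above the reactant at its lowest located minimum. From B3LYP-D3(BJ)/def2-SVP to B3LYP-D3(BJ)/6-31G(d)//B3LYP-D3(BJ)/def2-SVP the barrier, counted from the reactant at its lowest located minimum, rises by 4.4 kcal/mol; both barriers are in electronic energy in the gas phase. For the whole step, this single point yields a reaction energy of 17.8 kcal/mol at B3LYP-D3(BJ)/6-31G(d)//B3LYP-D3(BJ)/def2-SVP in the gas phase, in electronic energy, between the separate, relaxed molecules of the two sides.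

The remaining level differs from the geometry's level in both functional and basis set. Its single point returns a barrier of 63.8 kcal/mol at M06-2X/def2-TZVP//B3LYP-D3(BJ)/def2-SVP in the gas phase, in electronic energy, above the reactant at its lowest located minimum. From B3LYP-D3(BJ)/def2-SVP to M06-2X/def2-TZVP//B3LYP-D3(BJ)/def2-SVP the barrier, counted from the reactant at its lowest located minimum, rises by 4.2 kcal/mol; both barriers are in electronic energy in the gas phase. For the whole step, it returns a reaction energy of 13.9 kcal/mol at M06-2X/def2-TZVP//B3LYP-D3(BJ)/def2-SVP in the gas phase, in electronic energy, between the separate, relaxed molecules of the two sides.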